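The forecaster thought of a very strong acylating agent with an excellent leaving group on seeing this reaction: `CC[C@@H](C)[C@@H]1[C@@](C)(C(=O)/C=C/OC)[C@H]2[C@H](C)C[C@@](C)(O)C[C@]2(O)C(=O)[C@@]1(C)[OH:8].Cn1cc[n+:2]([C:6](C)=O)c1.CC(=O)[O-:3]>>CC[C@@H](C)[C@@H]1[C@@](C)(C(=O)/C=C/OC)[C@H]2[C@H](C)C[C@@](C)(O)C[C@]2(O)C(=O)[C@@]1(C)[O:8][C:6](C)=O.CC(=O)[OH:3].Cn1cc[n:2]c1`. What happens here is an acyl transfer from an acyl imidazolium ion to an alcohol, with a carboxylate taking the proton. The forecaster had the drawings, the bonds that change, the method and the questions, but no number.

The forecaster reasoned that such a partner should favour a low barrier. It argued that O8 should count against this, as a tertiary oxygen flanked by a ketone and a tertiary carbon. The forecaster expected C6 to reach O8 only at some cost. The neighbouring ketone was thought to make O8 a weaker nucleophile. In the gas phase the forecaster expected a tightly bound ion pair of acetate and the cation. It reasoned that part of this attraction should be given up when acetate moves to serve the proton transfer. From these opposing points the forecaster inferred a figure for the barrier.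

The proton got its own argument. The forecaster reasoned that acetate in the gas phase should be a much stronger base than an uncharged alcohol oxygen. It also reasoned that O8 should gain nucleophilicity only as it loses its proton. The forecaster expected H8 to stand past the midpoint at the saddle point, closer to O3 than to O8. Both bonds to H8 should be stretched in a shared arrangement.

A neural network potential named OrbMol v2 produced geometries and energies. The potential mimics ωB97M-V with def2-TZVPD. The electronic energies were corrected by a small network trained on similar steps at the potential's target DFT level. The measure is gas-phase electronic energy, from the path's first minimum; in that minimum the molecules form a single complex.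

Across the step the balance is a -10.8 kcal/mol reaction energy, from one end of the path to the other, the products staying together as one complex. The climb comes out as a 23.4 kcal/mol barrier. The blind guess of 15.0 kcal/mol for the barrier ended up 8.4 kcal/mol too low. Just one starting arrangement and conformer of the partners was followed.

Now the acetyl carbon. The drawn cation has a C6-N2 distance of 1.45 Å at the path's start. The saddle point shows a C6-N2 distance of 1.54 Å in the transition structure and an O8-C6 distance of 1.78 Å at the saddle point. The new ester bond has O8-C6 at 1.35 Å at the product end. GFN2-xTB gave the Wiberg bond orders. For the acetyl carbon the computation shows C6-N2 with a bond order of 0.78 at the transition state and O8-C6 with a bond order of 0.48. For the proton the same count gives O8-H8 with a bond order of 0.21 and H8-O3 with a bond order of 0.62.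

Now the proton's distances. The alcohol has O8-H8 of length 0.98 Å at the path's reactant end. The optimised saddle point shows O8-H8 at 1.40 Å. The forecast of 1.30 Å for O8-H8 was 0.10 Å too short.

On the other side, O3 carries the former H8 in the acetic acid formed, with H8-O3 at 1.02 Å in the path's last minimum. The computed saddle point has H8-O3 measuring 1.08 Å in the transition structure. The forecast of 1.13 Å for H8-O3 lay 0.05 Å too long. Zero-point energy is missing from the electronic energies, while a hydrogen moves in this step. A hydrogen bond that is not drawn joins the former H8 to N2 at the end. The drawing leaves out a hydrogen bond from a hydroxyl hydrogen that stays on its atom to O3, present at all three points. The path ends with the imidazole off the carbon, and a shallow adduct in between cannot be ruled out at the reference level.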